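`CC(=O)OCC(C)(C)[c:3]1[n:2][s:1][c:7](=O)[o:6]1>>CC(=O)OCC(C)(C)[C:3]#[N+:2][S-:1].O=[C:7]=[O:6]`

`CC(=O)C(C)(C)[c:3]1[n:2][s:1][c:7](=O)[o:6]1>>CC(=O)C(C)(C)[C:3]#[N+:2][S-:1].O=[C:7]=[O:6]`

The pair shown is made of two reactions of a single class: each time, from left to right as drawn, a loss of carbon dioxide from a 1,3,4-oxathiazol-2-one to a nitrile sulfide.

One group separates the two structures: the acetoxymethyl member carries an acetoxymethyl group where the acetyl member carries an acetyl group. On the left-hand side of each reaction stands one molecule, a five-membered ring of S1, N2, C3, O6 and C7, with a carbonyl oxygen on C7 and a side chain on C3. On the right-hand side stand two molecules. One is an open chain of C3, N2 and S1 that carries the side chain on C3, with a formal plus charge on N2 and a formal minus charge on S1. The other is carbon dioxide, made of C7, O6 and the carbonyl oxygen. The bond changes are the same in both members. C3-O6 breaks and S1-C7 breaks, and the ring is gone. C7-O6 rises to a double bond. C3-N2 rises to a triple bond. The changed group sits in the side chain on both sides of the arrow, on the carbon that also bears two methyl groups. That carbon is bonded to C3, so the group is further off: one carbon stands between it and the atoms whose bonds change.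

Structures are not part of the comparison: reactants and products are those optimised at B3LYP-D3(BJ)/def2-SVP for both levels; gas phase and electronic energy are common to the four reaction energies; which member has the lower, that is the more negative, reaction energy is said only for differences above 1.0 kcal/mol; either member's reaction energy is a difference between the separate, relaxed molecules of the two sides: right-hand side less left-hand side.

The acetoxymethyl member's reaction energy at B3LYP-D3(BJ)/def2-SVP amounts to 17.5 kcal/mol, the acetyl member's to 16.4 kcal/mol: a difference of 1.1 kcal/mol, and the acetyl member lies lower.

At ωB97M-V/def2-TZVP, 23.8 kcal/mol is computed as the reaction energy of the acetoxymethyl member, 22.3 kcal/mol as that of the acetyl member; the two differ by 1.5 kcal/mol, with the acetyl member the lower.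

The acetyl member's reaction energy less the acetoxymethyl member's equals the energy of an exchange on paper, in which the acetyl member's reaction runs forwards and the acetoxymethyl member's backwards.

Between B3LYP-D3(BJ)/def2-SVP and ωB97M-V/def2-TZVP the shifts in reaction energy are +6.3 kcal/mol for the acetoxymethyl member, +5.9 kcal/mol for the acetyl member; with its sign, the difference is -1.1 kcal/mol before and -1.5 kcal/mol after the change, 0.4 kcal/mol apart.

For 189 counted pairs from 157 reactions of the class, the median shift of a reaction energy is 7.4 kcal/mol in size, the median change of a difference 0.3 kcal/mol; eight in ten differences change by 0.7 kcal/mol or less; a lower member is named at B3LYP-D3(BJ)/def2-SVP in 50 pairs; at ωB97M-V/def2-TZVP that member stays lower in 40, gives way in none, and the call is too close in 10; this pair was itself counted for the class.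

Looking ahead to the next pair of this class, the difference at B3LYP-D3(BJ)/def2-SVP is kept as the estimate at ωB97M-V/def2-TZVP, with 0.7 kcal/mol either way covering eight cases out of ten; the ranking is kept in 40 of 50 ranked pairs; a difference changes by 0.3 kcal/mol in the median, a reaction energy on its own shifts by 7.4 kcal/mol: at least twice as much; what is measured is the change of level, not the error of either level.

The rule, applied to this pair, misses by 0.4 kcal/mol, within the 0.7 kcal/mol allowed; the ranking is the same both times: the acetyl member lies lower at B3LYP-D3(BJ)/def2-SVP and at ωB97M-V/def2-TZVP.

How often such an estimate holds was counted on some computed cases of the class; for further cases it may hold less often.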